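`C[Se:6]c1cccnc1.C[C:2](=[O:7])[O:4][OH:5]`

As Se6 takes up O5, where is the hydrogen H5, which sits on that same oxygen, at the transition state?

The step as drawn is `C[Se:6]c1cccnc1.C[C:2](=[O:7])[O:4][OH:5]>>C[Se@@:6](c1cccnc1)=[O:5].C[C:2]([OH:7])=[O:4]`.

The step drawn here, read from left to right, is an oxidation of a selenide to the selenoxide by a peracid.

Partner A is `C[Se:6]c1cccnc1`, which bears Se6, and partner B is `C[C:2](=[O:7])[O:4][OH:5]`, which bears C2, H5, O4, O5 and O7.

Which bonds have to change? Se6-O5 forms and O5-O4 breaks, so O5 passes from partner B to Se6. O5-H5 breaks and H5-O7 forms, so H5 passes from O5 to O7. Two bonds form and two break, all of them within reach of O5 or H5. C2 stands between O7 and O4 and carries a methyl group. As H5 arrives at O7, C2-O7 drops to a single bond and O4-C2 rises to a double bond. Partner A has a ring of six atoms, one of them nitrogen. Se6 carries that ring and a methyl group.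

What is there to stretch at the outset? The path opens with O5-H5 at 0.99 Å at the reactant end of the path and O5-O4 at 1.43 Å.

How do the four reacting bonds look at the saddle point? The optimised structure has lengths of 2.29 Å for Se6-O5 and 1.70 Å for H5-O7 and 1.00 Å for O5-H5 and 1.79 Å for O5-O4 at the transition state.

What is the state of the two bonds to H5? Charges are IAO charges and bond orders are Wiberg bond orders in the IAO basis, at B3LYP-D3(BJ)/def2-SVP. Here H5 stands with an O5-H5 bond order of 0.73 at the transition state and an H5-O7 bond order of 0.13.

How far has each of the four bonds come? Se6-O5 has made 36% of its change in bond order, and O5-O4 has made 44% of its change in bond order. For the hydrogen, H5-O7 has made 9% of its change in bond order, and O5-H5 has made 6% of its change in bond order.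

In what sequence do they move? Along the path Se6-O5 changes before H5-O7, and along the path O5-H5 lags behind O5-O4. As for the hydrogen, along the path H5-O7 and O5-H5 change together.

Is there an intermediate on the way, and where does the saddle point lie? Along the path the bonds change in one stage. The four forming and breaking bonds have made 24% of their change in bond order on average at the transition state, and the transition state is early.

Which partner gives electrons? The gap from the HOMO of partner B to the LUMO of partner A at B3LYP-D3(BJ)/def2-SVP, 6.9 eV, is larger than the gap from the HOMO of partner A to the LUMO of partner B at B3LYP-D3(BJ)/def2-SVP, 5.5 eV. At the saddle point, partner A has given up 0.40 e of charge at the transition state.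

How high is the climb? Unless something else is named, an energy here is a free energy (harmonic, 1 M) at ωB97M-V/def2-TZVP on geometries from B3LYP-D3(BJ)/def2-SVP in the gas phase and a barrier is counted from the complex of the two partners. The calculation gives an 18.6 kcal/mol barrier in free energy (harmonic, 1 M) above the complex of the two partners at ωB97M-V/def2-TZVP//B3LYP-D3(BJ)/def2-SVP in the gas phase.

And where does the step end? In the calculation, it comes to a reaction energy of -36.9 kcal/mol in free energy (harmonic, 1 M) between the minima at the two ends of the path at ωB97M-V/def2-TZVP//B3LYP-D3(BJ)/def2-SVP in the gas phase.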